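I begin with the frontier orbitals of the two molecules in this step: partner A is `O=C([C:1]#[N+:4][S-:7])C(F)(F)F`, which bears C1, N4 and S7, and partner B is `C/[CH:3]=[N:8]/c1ccccc1`, which bears C3 and N8. Partner A brings the HOMO of partner A at -7.2 eV at B3LYP-D3(BJ)/def2-SVP and the LUMO of partner A at -3.6 eV at B3LYP-D3(BJ)/def2-SVP. Partner B brings the HOMO of partner B at -6.2 eV at B3LYP-D3(BJ)/def2-SVP and the LUMO of partner B at -1.0 eV at B3LYP-D3(BJ)/def2-SVP. Which filled orbital faces which empty one across the smaller gap? The gap from the HOMO of partner A to the LUMO of partner B at B3LYP-D3(BJ)/def2-SVP, 6.2 eV, is larger than the gap from the HOMO of partner B to the LUMO of partner A at B3LYP-D3(BJ)/def2-SVP, 2.6 eV.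

With those levels in hand, here is the step as drawn: `O=C(C(F)(F)F)[C:1]#[N+:4][S-:7].C/[CH:3]=[N:8]/c1ccccc1>>C[C@@H:3]1[C:1](C(=O)C(F)(F)F)=[N:4][S:7][N:8]1c1ccccc1`. The step drawn here, read from left to right, is a 1,3-dipolar cycloaddition of a nitrile sulfide to an imine. This way round is one of two ways in which these two partners could add; calculation alone does not settle which way such partners take in an experiment.

Now the drawing itself. C1 carries the carbonyl group with its trifluoromethyl group and is joined to N4, and N4 is joined to S7 at the end of the chain. C3 carries a methyl group and a hydrogen and is double-bonded to N8, which carries the phenyl ring. Two bonds form, C1-C3 and S7-N8. C3-N8 drops to a single bond, and C1-N4 is drawn triple on the left and double on the right. The product as drawn holds a five-membered ring containing sulfur. The carbonyl group stays on C1 and the methyl group stays on C3.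

What do I want to know? Do both new bonds close in one event, or one after the other? Which of them has got further by the transition state? What does the whole change cost?

Bond orders are Wiberg bond orders in the IAO basis and charges are IAO charges, at B3LYP-D3(BJ)/def2-SVP. The optimised transition state has C1-C3 at 2.04 Å and S7-N8 at 2.89 Å at the transition state. At the other end of the path the new bonds stand at a C1-C3 distance of 1.53 Å at the product end of the path and an S7-N8 distance of 1.77 Å. Turning to bond orders, C1-C3 stands at 38% of its change in bond order at the transition state, and S7-N8 stands at 19% of its change in bond order. Along the path S7-N8 lags behind C1-C3. Along the path the bonds change in one stage, and the transition state is early.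

How much charge has moved by then, and in which direction? Partner B has given up 0.03 e of charge at the transition state, and partner A has taken up 0.03 e of charge at the transition state.

Now for the energies. Here the level is ωB97M-V/def2-TZVP//B3LYP-D3(BJ)/def2-SVP in the gas phase, energies are told in electronic energy and a barrier is measured from the complex of the two partners, save where something else is named. What does it take to bend each molecule into shape? The electronic distortion energy of partner B at B3LYP-D3(BJ)/def2-SVP in the gas phase, 7.5 kcal/mol, is smaller than that of partner A, 16.0 kcal/mol. How high is the barrier for the step? The calculation gives a 21.8 kcal/mol barrier in electronic energy above the complex of the two partners at ωB97M-V/def2-TZVP//B3LYP-D3(BJ)/def2-SVP in the gas phase. And where does the step end? The path closes with a reaction energy of -32.8 kcal/mol in electronic energy between the minima at the two ends of the path at ωB97M-V/def2-TZVP//B3LYP-D3(BJ)/def2-SVP in the gas phase.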